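`CCC[C:7]#[N+:8][S-:2].CS[C:9](C)=[CH2:3]>>CCC[C:7]1=[N:8][S:2][CH2:3][C@@:9]1(C)SC`

`COC(=O)C[C:7]#[N+:8][S-:2].CS[C:9](C)=[CH2:3]>>COC(=O)C[C:7]1=[N:8][S:2][CH2:3][C@:9]1(C)SC`

Read from left to right, both reactions drawn here are of one class: each is a 1,3-dipolar cycloaddition of a nitrile sulfide to an alkene.

Only the group on C7 changes between the two drawings: a propyl chain in the propyl member, a (methoxycarbonyl)methyl group in the (methoxycarbonyl)methyl member. That group stands directly on C7, an atom that gains a bond. In both members the atom attached to C7 is a methylene carbon, and in the (methoxycarbonyl)methyl member the ester carbon is bonded to that methylene. Each nitrile sulfide is a three-atom chain of C7, N8 and S2, with a triple bond between C7 and N8, a positive charge on N8 and a negative charge on S2. The partner is the same alkene in both reactions: C9 carries a methyl group and a methylthio group, and C3 is the bare methylene end. Two bonds form, C7-C9 and S2-C3, one at each end of the three-atom chain. C9-C3 drops to a single bond, and C7-N8 drops to a double bond. No bond breaks, and every atom of both partners ends up in the product. Each product is a neutral five-membered ring of C7, N8, S2, C3 and C9, with the double bond between C7 and N8 in the ring. C9 holds the methyl and methylthio groups, and C7 keeps the varied group.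

The numbers compared are electronic energies in the gas phase; for either member a barrier is the height above the separated molecules; at 1.0 kcal/mol or less a gap counts as too close to call; no structure is optimised anew for either level: the geometries are those of B3LYP-D3(BJ)/def2-SVP.

At B3LYP/def2-SVP, the propyl member has a barrier of 16.1 kcal/mol and the (methoxycarbonyl)methyl member one of 17.4 kcal/mol; the gap is 1.3 kcal/mol, and the lower barrier is the propyl member's.

At B3LYP-D3(BJ)/def2-SVP one finds a barrier of 5.3 kcal/mol for the propyl member and of 5.3 kcal/mol for the (methoxycarbonyl)methyl member: the two are the same to the tenth, too close to call.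

The barriers move by -10.8 kcal/mol for the propyl member and by -12.1 kcal/mol for the (methoxycarbonyl)methyl member between B3LYP/def2-SVP and B3LYP-D3(BJ)/def2-SVP; taken as the (methoxycarbonyl)methyl member's barrier less the propyl member's, the gap is +1.3 kcal/mol at B3LYP/def2-SVP and 0.0 kcal/mol at B3LYP-D3(BJ)/def2-SVP, a move of 1.3 kcal/mol.

For the 522 pairs counted in this class, which 364 reactions make up, the median size of a barrier's move is 9.3 kcal/mol, that of a gap's move 0.6 kcal/mol; 1.8 kcal/mol or less is the move of eight gaps in ten; of the 317 pairs whose gap is called at B3LYP/def2-SVP, the order at B3LYP-D3(BJ)/def2-SVP is the same in 227, the reverse in 8 and too close to call in 82; this pair is among those counted.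

Should a further pair of this class come up, the gap at B3LYP/def2-SVP carries over to B3LYP-D3(BJ)/def2-SVP as it is, within 1.8 kcal/mol in eight cases of ten; a barrier by itself moves by 9.3 kcal/mol in the median, at least twice as far as a gap (0.6 kcal/mol); the 1.8 kcal/mol comes from the spread of the gaps' moves and says nothing of the error of either level.

With 1.3 kcal/mol, the move of this pair's gap lies within the allowance of 1.8 kcal/mol; the pair's order, called at B3LYP/def2-SVP, comes too close to call at B3LYP-D3(BJ)/def2-SVP.

How often such an estimate holds was counted on some computed cases of the class; for further cases it may hold less often.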